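What sits on the reacting atoms? Look at the drawing: `C1CC1[N+:3](=[CH2:4])[O-:2].[CH2:7]=[S:8]>>C1CC1[N:3]1[CH2:4][S:8][CH2:7][O:2]1`. On the left you have `[CH2:4]=[N+:3]([O-:2])C1CC1`, with a cyclopropyl group on N3, and `[CH2:7]=[S:8]`, where C7 carries hydrogens alone. The step drawn here, read from left to right, is a 1,3-dipolar cycloaddition of a nitrone to a thiocarbonyl group.

Which atoms do the work? In the nitrone, N3 bears the positive formal charge and O2 the negative one, and C4 is a methylene end, double-bonded to N3. In the thiocarbonyl group, C7 is the methylene end, double-bonded to S8. On the right you have one molecule, `C1ON(C2CC2)CS1`, a saturated ring of five atoms with no formal charges.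

What is new on that side? C4-S8 forms, joining the methylene end of the nitrone to sulfur. O2-C7 forms, joining the nitrone's oxygen to the methylene end of the thiocarbonyl group. And what is gone? C4-N3 drops to a single bond, and S8-C7 drops to a single bond.

A reaction energy here is the product side's energy less the reactant side's, taken between the separate, relaxed molecules of the two sides; geometries, harmonic frequencies and energies are all computed at B3LYP-D3(BJ)/def2-SVP in the gas phase; in this class two molecules become one; 298.15 K, every species an ideal gas at 1 atm. The electronic reaction energy of this step, -32.7 kcal/mol, becomes -16.5 kcal/mol in free energy: the correction amounts to +16.2 kcal/mol. +13.0 kcal/mol is the entropy term by itself: two freely moving molecules have become one, which trades translation and rotation for vibration; the remaining +3.2 kcal/mol of the correction comes from zero-point energy and thermal enthalpy. Over 22,021 computed steps of every class in which two molecules become one (up to 28 non-hydrogen atoms), the median of the corrections is +18.1 kcal/mol and four in five fall between +16.1 kcal/mol and +19.7 kcal/mol; for a similar step of a class not counted here: add 18.1 kcal/mol to its electronic reaction energy; margin 2.0 kcal/mol. The margin is too narrow for some kinds of joining, though, whose correction is only about 15 kcal/mol. Set apart as this class, 40 counted steps show a median correction of +16.9 kcal/mol, with +15.8 kcal/mol to +17.7 kcal/mol for four in five; this step's own correction lies inside that range. To estimate the reaction energy in free energy of a further step of this class, add 16.9 kcal/mol to its electronic reaction energy and allow 1.1 kcal/mol (how far that range reaches from its median); the two margins come from how far the corrections scatter; the error of the level itself is in neither. For this step the count of molecules alone leads to -14.6 kcal/mol, the calculation to -16.5 kcal/mol: a gap of 1.9 kcal/mol, inside the count's margin of 2.0 kcal/mol. By the class's median, -32.7 kcal/mol plus 16.9 kcal/mol, the estimate for this step is -15.8 kcal/mol: a gap of 0.7 kcal/mol to the computed -16.5 kcal/mol, inside the class's margin of 1.1 kcal/mol; the nearer estimate is the class's.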